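In `COc1cccc([C:3](=[CH2:4])[CH2:7][S@@:8](C)=[O:6])c1>>COc1cccc([C:3]([CH2:4][O:6][S:8]C)=[CH2:7])c1`, the bond to be made is C4-O6 and the bond to be broken is C7-S8. As drawn, from left to right, this step is a [2,3]-sigmatropic rearrangement of an allylic sulfoxide or selenoxide (the Mislow-Evans type). In the reactant, S8 is a stereogenic sulfoxide sulfur that carries O6, a methyl group and the methylene carbon C7. C7 is bonded to C3, and C3 carries a terminal methylene carbon, C4, through a double bond. The third substituent on C3 is a methoxyphenyl group whose methoxy substituent stands meta to C3. The product is a sulfenate ester, in which O6 bridges C4 and S8. S8 in the product has two neighbours, O6 and the methyl carbon, and bears no stereo mark. As drawn, C3-C4 drops to a single bond, C3-C7 rises to a double bond and S8-O6 drops to a single bond. C7 becomes the terminal methylene carbon of the product's alkene. At the saddle point, the reacting atoms C3, C4, O6, S8 and C7 form a ring of five atoms. The structures are the gas-phase ones throughout, and a solvent model is laid on them in single-point calculations; a barrier is counted from the reactant at its lowest located minimum; the barriers told here are electronic energies, all at B3LYP-D3(BJ)/def2-SVP. This step has a barrier of 15.0 kcal/mol in the gas phase and one of 17.0 kcal/mol in a conductor-like polarizable continuum model of acetonitrile: a change of +2.0 kcal/mol. In the class as counted, 157 steps, a median shift of +2.8 kcal/mol is found, and a span of +1.9 kcal/mol to +3.4 kcal/mol for eight of ten; this step belongs to those counted and lies within that span. For a further step that belongs to this class, its barrier in the gas phase plus 2.8 kcal/mol stands for the one in the conductor-like model of acetonitrile; the margin that goes with the estimate is 0.9 kcal/mol, the span's greatest distance from the median; no error of a continuum model is in that margin, only the spread of the shift. Carried out on this step, the rule gives 15.0 kcal/mol plus 2.8 kcal/mol, that is 17.8 kcal/mol, while the conductor-like model of acetonitrile gives 17.0 kcal/mol, a distance of 0.8 kcal/mol, inside the margin; without the 2.8 kcal/mol of the rule the gap is 2.0 kcal/mol. On the same geometries the more reliable ωB97M-V/def2-TZVP gives this step a gas-phase barrier of 27.1 kcal/mol.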